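Let us put the step on the board: `C/[N+:9]([CH2-:3])=[CH:6]/C.COC(=O)CC[C:1]#[CH:4]>>COC(=O)CC[C:1]1=[CH:4][CH2:3][N:9](C)[C@@H:6]1C`. On seeing these structures the forecaster thought that only alkyl groups on N9 and C6 would leave the highest occupied orbital of that unit high and make it a strong nucleophile. As drawn, from left to right, this step is a 1,3-dipolar cycloaddition of an azomethine ylide to an alkyne. Partner A is `[CH2-:3]/[N+:9](C)=[CH:6]\C`, which bears C3, C6 and N9, and partner B is `[CH:4]#[C:1]CCC(=O)OC`, which bears C1 and C4. We read the drawing together. C3 is a methylene end, C6 carries a methyl group, C4 carries a hydrogen, and C1 carries the chain that ends in the ester group. Two bonds form, C6-C1 and C3-C4. The triple bond C1-C4 ends up as a double bond, the double bond C6-N9 ends up as a single bond, and a five-membered ring closes through C1, C4, C3, N9 and C6.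

The forecaster reasoned that an ester group two saturated carbons away from C1 could neither lower the empty orbital of partner B nor polarise it much. It argued that C3 would be the more carbanion-like end of partner A and would attack C4, the terminal carbon. The forecaster expected that contact to be the more advanced one. It reasoned that C6 should lag at C1, with its methyl group and a smaller orbital coefficient. The forecaster judged that a strongly exothermic step should pass through an early transition state, with the ring only loosely formed. The forecaster concluded that a barrier would remain, with no electron-withdrawing group on partner B to pull it down.

Now we turn to the calculation. Energies are given in electronic energy at ωB97M-V/def2-TZVP//B3LYP-D3(BJ)/def2-SVP in the gas phase and a barrier is counted from the separated molecules, unless something else is named. Between the two ends of the step lies a -85.5 kcal/mol reaction energy between the separate, relaxed molecules of the two sides, in electronic energy at ωB97M-V/def2-TZVP//B3LYP-D3(BJ)/def2-SVP in the gas phase. The climb to the saddle point comes out as a barrier that comes to 7.2 kcal/mol above the complex of the two partners, in electronic energy at ωB97M-V/def2-TZVP//B3LYP-D3(BJ)/def2-SVP in the gas phase. From the separated molecules the calculation gives a barrier that comes to 1.9 kcal/mol above the separated molecules, in electronic energy at ωB97M-V/def2-TZVP//B3LYP-D3(BJ)/def2-SVP in the gas phase. The blind forecast of 13.0 kcal/mol for the barrier in electronic energy above the separated molecules at ωB97M-V/def2-TZVP//B3LYP-D3(BJ)/def2-SVP in the gas phase was 11.1 kcal/mol too high.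

Next we look at the saddle point itself. It carries a single imaginary frequency of 319i cm-1, and the path runs in one stage. We begin at the methyl-bearing carbon, where the optimised structure has a C6-C1 distance of 2.45 Å at the transition state. The forecast of 2.45 Å for C6-C1 was exactly right, which counts as a hit. At the methylene end we find a C3-C4 distance of 2.50 Å. The forecast of 2.25 Å for C3-C4 was 0.25 Å too short. For scale, the path ends with a C6-C1 distance of 1.52 Å at the product end of the path and a C3-C4 distance of 1.50 Å.

How far have the bonds come at the saddle point? By bond order is meant the Wiberg bond order in the IAO basis, by charge the IAO charge, at B3LYP-D3(BJ)/def2-SVP. The bonds of the old framework show a bond order of 1.33 for C6-N9 at the transition state, a bond order of 2.62 for C1-C4 and a bond order of 1.33 for C3-N9. For the new bonds, the bond order of C6-C1 at the transition state, 0.22, and that of C3-C4, 0.23, are about the same. The structure has a synchronicity of 0.98 at the transition state, and at the transition state, C3-C4 and C6-C1 are about equally far along. On average the two forming bonds stand at 21% of their change in bond order at the transition state. The blind forecast that the transition state would be early holds: the saddle point is early.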